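Student: Where does the silyl group end up in this ring, and which bonds change between the two structures?

Tutor: Read the groups off the drawing, `COC(=O)[C:4]1=[CH:9][CH:3]=[CH:8][C@H:7]1[SiH3:5]>>COC(=O)[C@:4]1([SiH3:5])[CH:9]=[CH:3][CH:8]=[CH:7]1`: the silyl group stands on C7, and the methyl ester group stands on C4, its neighbour in the ring. As drawn, from left to right, this step is a [1,5]-sigmatropic shift of a silyl group around a cyclopentadiene ring.

The ring has five carbon atoms in both molecules. In the reactant, C7 is the one saturated ring atom: it bears the silyl group, attached through Si5, and a hydrogen. C4 bears the ester group through its carbonyl carbon and carries no hydrogen, and it is doubly bonded to C9. C9, C3 and C8 each bear one hydrogen. C3 and C8 share the other ring double bond, and a single bond joins C9 to C3.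

Now the bonds. Si5-C7 breaks and Si5-C4 forms. The two carbon atoms involved are ring neighbours, and the ring bond between them stays a single bond. The double bonds of the ring change places as well. C4-C9 drops to a single bond, and C3-C8 drops to a single bond. C7-C8 rises to a double bond, and C9-C3 rises to a double bond. Silicon keeps its three hydrogens, and the ester group stays unchanged as drawn.

What is new in the product is at the two reacting carbons: C4 is now the saturated ring atom and bears both the ester group and the silyl group, while C7 bears a hydrogen alone beyond its two ring bonds.

Barriers from the reactant at its lowest located minimum, in electronic energy, in the gas phase, on geometries optimised at B3LYP-D3(BJ)/def2-SVP. This step's barrier reads 16.0 kcal/mol at B3LYP-D3(BJ)/def2-SVP and 15.8 kcal/mol at B3LYP-D3(BJ)/def2-TZVP, a move by -0.2 kcal/mol. Eight of ten of the 212 steps of its class computed alike show a move between -0.5 kcal/mol and +0.3 kcal/mol, with a median of -0.1 kcal/mol: this step lies inside that span. The class's median move, -0.1 kcal/mol, is small: what counts on a next step of this class computed alike is the allowance: the barrier at B3LYP-D3(BJ)/def2-SVP with the median added came within 0.4 kcal/mol of the barrier at B3LYP-D3(BJ)/def2-TZVP in eight of ten or more of these steps. For this step too the sum came within the allowance: 15.9 kcal/mol, 0.1 kcal/mol from its barrier at B3LYP-D3(BJ)/def2-TZVP.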